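In `C[N+:1]([C-:3](c1ccncc1)[CH:9]=[CH2:7])=[CH2:8]>>C[N:1]1[C:3](c2ccncc2)=[CH:9][CH2:7][CH2:8]1`, the bond to be made is C8-C7; N1-C8 drops to a single bond, and C9-C7 drops to a single bond.

As drawn, from left to right, this step is a 1,5-electrocyclisation of a C-vinyl azomethine ylide.

What is the molecule on the left? It is an open chain with formal charges on neighbouring atoms: plus on N1, minus on C3. N1 carries a methyl group, a double bond to the methylene end C8, and a single bond to C3. C3 carries a pyridine ring, joined through the ring carbon opposite the ring nitrogen, and a vinyl group made up of C9 and C7.

Does any atom lose a partner? As drawn, none does.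

What is the molecule on the right? It is a molecule with no formal charges, built on a five-membered ring of one nitrogen and four carbons. The ring atoms run N1, C3, C9, C7, C8.

Where does the double bond of the product stand? C3-C9 rises to a double bond, inside the ring, with the pyridine ring on C3.

What sits at the two ends of the new bond? C7 and C8 are methylene carbons, each with two hydrogens, and the neighbour C9 bears one hydrogen.

By reaction energy is meant the difference between the reactant and the product, each at its lowest located minimum; only the level of the energy changes: the geometries are those of B3LYP-D3(BJ)/def2-SVP; electronic energies in the gas phase are used throughout.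

The reaction energy of this step is -37.7 kcal/mol at B3LYP-D3(BJ)/def2-SVP, -45.8 kcal/mol at ωB97M-V/def2-TZVP, a shift of -8.1 kcal/mol.

Over 124 counted steps of this class, shifts run from -8.1 kcal/mol to -3.9 kcal/mol in eight cases of ten, with a median of -6.4 kcal/mol; this step, one of those counted, lies at the lower end of that span.

On a further step of the class, the reaction energy at ωB97M-V/def2-TZVP is estimated as the one at B3LYP-D3(BJ)/def2-SVP less 6.4 kcal/mol; the margin is 2.5 kcal/mol, as far as that span reaches from the median; that margin is on the change of level alone.

This step by the rule: -37.7 kcal/mol less 6.4 kcal/mol comes to -44.1 kcal/mol; the value computed at ωB97M-V/def2-TZVP is -45.8 kcal/mol; 1.7 kcal/mol apart, inside the margin.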